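`C=[C:9]([O:3]C)/[CH:8]=[CH:2]\C`

Read off the drawing, C9 carries the methoxy oxygen O3 and a methylene end, its neighbour C8 carries one hydrogen, and C2, across the double bond from C8, carries one hydrogen and a methyl group. The reaction as drawn is `C=[C:9]([O:3]C)/[CH:8]=[CH:2]\C>>C=[C:9]=[CH:8][C@@H:2](C)[O:3]C`. A class here gathers steps in which the same bonds change; in this step a carbon-oxygen bond forms, a carbon-oxygen bond breaks, a carbon-carbon single bond becomes a double bond and a carbon-carbon double bond becomes a single bond; its fellow members are steps that start from one molecule, from two public data sets, recomputed here. Membership goes by the changing bonds and by which of them share an atom, not by what else the molecule bears; the largest member has 10 non-hydrogen atoms. The starting material `C=[C:9](/[CH:8]=[CH:2]\C)[O:3]C` is an enol ether of an open-chain conjugated diene, with five chain carbons and the single bond C9-C8 linking its two double bonds. C9 and the methyl group stand cis across C8-C2. The step is a shift of the methoxy group from C9 to C2 within one molecule: the C2-O3 bond forms, the C9-O3 bond breaks, C8-C2 drops to a single bond, and C9-C8 rises to a double bond. At the saddle point the reacting atoms C2, O3, C9 and C8 form a ring of four atoms. New in the product `C=[C:9]=[CH:8][C@@H:2](C)[O:3]C` is an allene, with two double bonds on C9 and no oxygen there, and a saturated C2 bearing hydrogen, methyl, the methoxy group and C8, drawn as one enantiomer. Gas phase, electronic energies, barriers from the minimum at the reactant end of the path; the geometries come from B3LYP-D3(BJ)/def2-SVP. This step's barrier is 77.3 kcal/mol at B3LYP-D3(BJ)/def2-SVP and 76.4 kcal/mol at ωB97M-V/def2-TZVP: it moves by -0.9 kcal/mol. That move has a median of +0.7 kcal/mol in its class (302 steps computed alike) and runs from -1.5 kcal/mol to +4.4 kcal/mol in eight of ten: this step lies inside that span. The class's median move, +0.7 kcal/mol, is smaller than the allowance, so it is the allowance that counts; what carries over to a next step computed alike is the barrier at B3LYP-D3(BJ)/def2-SVP plus the class's median, with an allowance of 3.7 kcal/mol, as an estimate of the barrier at ωB97M-V/def2-TZVP: of the steps counted, eight of ten or more bear that out. Left as it stands, this step's 77.3 kcal/mol at B3LYP-D3(BJ)/def2-SVP lies 0.9 kcal/mol from its barrier at ωB97M-V/def2-TZVP; the sum with the median, 78.0 kcal/mol, is 1.6 kcal/mol off, within the allowance; on this step the median added makes the miss larger, not smaller. This step belongs to the 302 steps counted.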